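Which bonds change, and in what sequence, along the step `N[N:2]1[CH:6]=[N:8]C[CH2:9]1>>N/[N:2]=[CH:6]/[N:8]1C[CH2:9]1`?

In the reactant, N2 carries the amino group and is bonded to C6 and C9. C6 bears one hydrogen and is double bonded to N8. C9 is a methylene carbon, joined to N2 and to a second methylene carbon that sits on N8. These five atoms make up a five-membered ring. In the step, C9-N8 forms as a new bond and C9-N2 breaks. N2-C6 rises to a double bond and C6-N8 drops to a single bond. N8, C9 and the second methylene carbon then make up a three-membered ring, and C6 links that ring to N2, which still carries its amino group. At the transition state the reacting atoms C9, N8, C6 and N2 form a ring of four atoms.

The forecaster judged that the three-membered ring would place the product above the reactant in energy. A product of that kind should give a late transition state, with the breaking bond largely broken and the new bond largely formed. The forecaster reasoned that the five-membered ring would have to open up for N8 to get close to C9, so C9-N2 should change before C9-N8. Both changes were expected to run across a single saddle with no intermediate. A poorly positioned and weakly nucleophilic N8 was expected to add to the cost of the step, though the forecaster was mistaken to call N8 weakly nucleophilic, since it is the electron-rich imine nitrogen of an amidine.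

What follows is electronic energy at B3LYP-D3(BJ)/def2-SVP in the gas phase wherever nothing else is named, with each barrier counted from the minimum at the reactant end of the path. In the same way, by bond order is meant the Wiberg bond order in the IAO basis.

The bonds to watch are C9-N8 and C9-N2. 24% into the stretch of the path in which the bonds change, the electronic energy at B3LYP-D3(BJ)/def2-SVP in the gas phase stands at 43.3 kcal/mol above the minimum at the reactant end of the path; C9-N8 is 2.37 Å long (bond order 0.07), C9-N2 is 2.03 Å long (0.69).

Where does the transition state lie? The transition state lies at 66% of the stretch of the path in which the bonds change. The calculation gives a 75.8 kcal/mol barrier in electronic energy above the minimum at the reactant end of the path at ωB97M-V/def2-TZVP//B3LYP-D3(BJ)/def2-SVP in the gas phase. Beside it stands a 69.9 kcal/mol barrier in electronic energy above the minimum at the reactant end of the path at B3LYP-D3(BJ)/def2-SVP in the gas phase. The blind forecast of 48.0 kcal/mol for the barrier in electronic energy above the minimum at the reactant end of the path at B3LYP-D3(BJ)/def2-SVP in the gas phase came out 21.9 kcal/mol too low.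

On the place of the transition state between the two ends, the blind forecast that the transition state would be late does not hold: the two forming and breaking bonds have made 60% of their change in bond order at the transition state, on average: by that measure (under 40% early, over 60% late) it is central; where it lies on the way, in per cent of the stretch, is another measure.

Do the two bonds change together or one after the other? The blind forecast that C9-N2 would change before C9-N8 along the path holds: along the path C9-N2 changes before C9-N8. C9-N2 is half changed at 47% of the stretch of the path in which the bonds change, and C9-N8 is half changed at 67% of that stretch.

How many stages does the path have? The blind forecast that the path would run in one stage holds: the path has a single stage.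

C9-N8 and C9-N2 are the bonds to read once more. 100% into the stretch of the path in which the bonds change, the electronic energy at B3LYP-D3(BJ)/def2-SVP in the gas phase stands at 39.5 kcal/mol above the minimum at the reactant end of the path; C9-N8 is 1.62 Å long (bond order 0.90), C9-N2 is 2.57 Å long (0.03). At 100% of that stretch the path is not yet at its end: the energy there lies 14.1 kcal/mol above the minimum at the product end of the path. The step has a reaction energy of 25.4 kcal/mol in electronic energy between the minima at the two ends of the path at B3LYP-D3(BJ)/def2-SVP in the gas phase.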